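`[CH:2]#[N+:6][NH-:9].C[C:4](C1CCC1)=[CH2:1]`

Two bonds have to be made, C2-C4 and N9-C1, and nothing can be judged until the whole change is in view: `[CH:2]#[N+:6][NH-:9].C[C:4](C1CCC1)=[CH2:1]>>C[C@@:4]1(C2CCC2)[CH:2]=[N:6][NH:9][CH2:1]1`. C2 is the terminal carbon of `[CH:2]#[N+:6][NH-:9]` and N9 its terminal nitrogen. C1 is the methylene end of `[CH2:1]=[C:4](C)C1CCC1`, and C4 is the alkene carbon that bears the methyl group and the cyclobutyl ring. C4-C1 drops to a single bond, and C2-N6 drops to a double bond. The drawn product `C[C@@:4]1(C2CCC2)[CH:2]=[N:6][NH:9][CH2:1]1` holds a ring of five atoms: C2, N6, N9, C1 and C4. As drawn, from left to right, this step is a 1,3-dipolar cycloaddition of a nitrile imine to an alkene.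

What must a sceptic know before quoting a barrier for this step? How high does the saddle point stand, and above what? In which kind of energy, and by which method? A convention has to come first: unless something else is named, barriers are counted from the separated molecules and given in electronic energy, in the gas phase, at ωB97M-V/def2-TZVP//B3LYP-D3(BJ)/def2-SVP. On that footing the calculation finds an 11.1 kcal/mol barrier above the separated molecules, in electronic energy at ωB97M-V/def2-TZVP//B3LYP-D3(BJ)/def2-SVP in the gas phase.

Is that bare number the whole answer? Zero-point energy is the energy of vibration that a molecule retains even in its lowest vibrational state. With this term included, the step has a 12.3 kcal/mol barrier above the separated molecules, in electronic energy with zero-point energy at ωB97M-V/def2-TZVP//B3LYP-D3(BJ)/def2-SVP in the gas phase. The barrier, counted from the separated molecules, rises by 1.2 kcal/mol when electronic energy with zero-point energy takes the place of electronic energy at B3LYP-D3(BJ)/def2-SVP in the gas phase. What does enthalpy do to the number? Here the step shows an 11.7 kcal/mol barrier above the separated molecules, in enthalpy at ωB97M-V/def2-TZVP//B3LYP-D3(BJ)/def2-SVP in the gas phase. The barrier, counted from the separated molecules, moves by 0.6 kcal/mol when enthalpy takes the place of electronic energy at B3LYP-D3(BJ)/def2-SVP in the gas phase: the two values count as about the same.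

Free energy comes next, and it brings two further choices that have to be named. With every mode treated as harmonic, the computed value is a 23.9 kcal/mol barrier above the separated molecules, in free energy (harmonic, 1 atm) at ωB97M-V/def2-TZVP//B3LYP-D3(BJ)/def2-SVP in the gas phase. The barrier, counted from the separated molecules, rises by 12.8 kcal/mol when free energy (harmonic, 1 atm) takes the place of electronic energy at B3LYP-D3(BJ)/def2-SVP in the gas phase. With the other treatment of the low modes, the step has a 24.3 kcal/mol barrier above the separated molecules, in free energy (low modes after Grimme, 1 atm) at ωB97M-V/def2-TZVP//B3LYP-D3(BJ)/def2-SVP in the gas phase. Which standard state is meant? The other standard state gives a 22.0 kcal/mol barrier above the separated molecules, in free energy (harmonic, 1 M) at ωB97M-V/def2-TZVP//B3LYP-D3(BJ)/def2-SVP in the gas phase and a 22.4 kcal/mol barrier above the separated molecules, in free energy (low modes after Grimme, 1 M) at ωB97M-V/def2-TZVP//B3LYP-D3(BJ)/def2-SVP in the gas phase.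

The method is still open, so the geometries now stay fixed while only the energy evaluation changes. Level after level on the same structures (the saddle point and the minima on both sides, from B3LYP-D3(BJ)/def2-SVP), the barrier in electronic energy above the separated molecules in the gas phase reads 7.6 kcal/mol at B3LYP-D3(BJ)/def2-SVP, 10.0 kcal/mol at B3LYP-D3(BJ)/def2-TZVP, 10.2 kcal/mol at M06-2X/6-311+G(d,p), 13.0 kcal/mol at ωB97X-D/def2-TZVP and 11.1 kcal/mol at ωB97M-V/def2-TZVP. How large is each gap, taken one at a time? Set against B3LYP-D3(BJ)/def2-SVP, B3LYP-D3(BJ)/def2-TZVP//B3LYP-D3(BJ)/def2-SVP raises the barrier, counted from the separated molecules, by 2.4 kcal/mol; both barriers are in electronic energy in the gas phase. Next, set against B3LYP-D3(BJ)/def2-SVP, M06-2X/6-311+G(d,p)//B3LYP-D3(BJ)/def2-SVP raises the barrier, counted from the separated molecules, by 2.6 kcal/mol; both barriers are in electronic energy in the gas phase. Then, set against B3LYP-D3(BJ)/def2-SVP, ωB97X-D/def2-TZVP//B3LYP-D3(BJ)/def2-SVP raises the barrier, counted from the separated molecules, by 5.4 kcal/mol; both barriers are in electronic energy in the gas phase.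

Where does the step lead once the ring has closed? The step shows a reaction energy that comes to -60.8 kcal/mol between the minima at the two ends of the path, in electronic energy at ωB97M-V/def2-TZVP//B3LYP-D3(BJ)/def2-SVP in the gas phase. The path also has a reaction energy that comes to -53.8 kcal/mol between the minima at the two ends of the path, in electronic energy at B3LYP-D3(BJ)/def2-SVP in the gas phase.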